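`FC(F)(F)c1cccc([C:7]#[N+:6][O-:9])c1.FC(F)(F)[C:5]#[CH:2]`

Five atoms make up the ring in which the bonds change: C7, N6 and O9 of `FC(F)(F)c1cccc([C:7]#[N+:6][O-:9])c1`, and C5 and C2 of `FC(F)(F)[C:5]#[CH:2]`. In the first molecule C7 carries a benzene ring with a trifluoromethyl group in the meta position, and a triple bond joins it to N6. N6 bears a formal positive charge and is joined to O9, which bears a formal negative charge. In the second molecule C5 and C2 share a triple bond; C5 carries a trifluoromethyl group and C2 carries a hydrogen. The chain from C7 through N6 to O9 has two ends, and the triple bond has two ends as well. Two pairings are open, and each forms two bonds.

The reaction written `FC(F)(F)c1cccc([C:7]#[N+:6][O-:9])c1.FC(F)(F)[C:5]#[CH:2]>>FC(F)(F)c1cccc(-[c:7]2[n:6][o:9][cH:2][c:5]2C(F)(F)F)c1` is the substituted carbon at carbon path. C7-C5 and O9-C2 form, the product ring runs C7, N6, O9, C2, C5, and the trifluoromethyl group stands on the ring carbon bonded to C7. The reaction written `FC(F)(F)c1cccc([C:7]#[N+:6][O-:9])c1.FC(F)(F)[C:5]#[CH:2]>>FC(F)(F)c1cccc(-[c:7]2[n:6][o:9][c:5](C(F)(F)F)[cH:2]2)c1` is the substituted carbon at oxygen path. C7-C2 and O9-C5 form, the product ring runs C7, N6, O9, C5, C2, and the trifluoromethyl group stands on the ring carbon bonded to O9. The two products are isomers, and both paths start from the same two molecules. What lengths do the forming bonds have at each transition state? How high does each barrier stand, and which path does the calculation favour? What separates the two transition states, and what separates the two products?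

The optimised structure of the saddle point has lengths of 2.30 Å for C7-C5 and 2.20 Å for O9-C2 at the transition state of the substituted carbon at carbon path. With these lengths in hand, how far has each new bond come? The bond orders are of Wiberg's kind, in the IAO basis, at B3LYP-D3(BJ)/def2-SVP. In this measure, C7-C5 has made 20% of its change in bond order at the transition state of the substituted carbon at carbon path, and O9-C2 has made 20% of its change in bond order. For the rival, the computed saddle point has lengths of 2.23 Å for C7-C2 and 2.30 Å for O9-C5 at the transition state of the substituted carbon at oxygen path. There, C7-C2 has made 21% of its change in bond order, and O9-C5 has made 17% of its change in bond order.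

The two saddle points now stand side by side, and the energies come next. What follows is electronic energy at ωB97M-V/def2-TZVP on geometries from B3LYP-D3(BJ)/def2-SVP in the gas phase, with each barrier counted from the separated molecules, wherever nothing else is named. Set against each other, from the substituted carbon at oxygen path to the substituted carbon at carbon path the barrier in electronic energy above the separated molecules at ωB97M-V/def2-TZVP//B3LYP-D3(BJ)/def2-SVP in the gas phase goes down by 1.7 kcal/mol, from 12.8 kcal/mol to 11.1 kcal/mol. The verdict of the calculation is plain: the substituted carbon at carbon path is favoured over the substituted carbon at oxygen path, of the paths computed.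

What sets the two transition states apart? Where along the reaction coordinate do they stand? The transition state is early in both paths. And how do the two new bonds of the reaction drawn with C7-C5 stand relative to each other? C7-C5 and O9-C2 are about equally far along at the transition state of the substituted carbon at carbon path.

The two isomeric products remain to be compared, each against the same pair of starting molecules. The reaction energy in electronic energy between the separate, relaxed molecules of the two sides at ωB97M-V/def2-TZVP//B3LYP-D3(BJ)/def2-SVP in the gas phase on the substituted carbon at oxygen path, -87.3 kcal/mol, is higher than that on the substituted carbon at carbon path, -89.3 kcal/mol. One further pair of barriers comes from the method behind the geometries. The barrier in electronic energy above the separated molecules at B3LYP-D3(BJ)/def2-SVP in the gas phase on the substituted carbon at oxygen path, 9.1 kcal/mol, is higher than that on the substituted carbon at carbon path, 7.0 kcal/mol.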